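The common starting structure is `NC1N[C:7](=O)[NH:4][CH:1]=[CH:8]1`, a six-membered ring. N4 bears a hydrogen and sits between the carbonyl carbon C7 and the alkene carbon C1. C1 is doubly bonded to C8, and C8 is joined to the ring carbon that carries the amino group. C7 has its oxygen and, on its other side, the second ring nitrogen.

Which bonds does each path touch? On path 2, written `NC1N[C:7](=O)[NH:4][CH:1]=[CH:8]1>>[H]/[N:4]=[CH:1]/[CH:8]1C(N)N[C:7]1=O`, C7-C8 forms and N4-C7 breaks. C1-C8 drops to a single bond and N4-C1 rises to a double bond. The drawn product is a four-membered lactam with an imine group outside the ring. At the saddle point the reacting atoms C7, N4, C1 and C8 make a ring of four.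

On path 1, written `NC1NC(=O)[NH:4][CH:1]=[CH:8]1>>N[C@H]1NC(=O)[N@@H+:4]2[CH-:1][C@H:8]12`, N4-C8 forms and C1-C8 drops to a single bond. N4, C1 and C8 then make a three-membered ring fused to a five-membered one. As drawn, N4 has a positive formal charge and C1 a negative one. The reacting atoms at this saddle point make a ring of three.

What would one expect from the drawings alone? The forecaster reasoned that both rearrangements lack any outside help and that both barriers should be large. The forecaster pictured the product of path 1 as a small ring with separated charges, and it reasoned that nothing nearby would steady the carbanion at C1. It thought the lone pair of N4 would be tied up by the neighbouring carbonyl group. The product of path 2 was thought to be neutral and closed-shell, and the forecaster argued that the awkward acyl shift could lean on the pi systems of the carbonyl group and the enamine. The forecaster judged that path 2 would have the barrier lying clearly below the other.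

For the energies that follow, unless something else is named, an energy here is an electronic energy at ωB97M-V/def2-TZVP on geometries from B3LYP-D3(BJ)/def2-SVP in the gas phase, and a barrier is counted from the minimum at the reactant end of the path. On the ordering, the blind forecast that path 2 would have the lower barrier holds: the barrier in electronic energy above the minimum at the reactant end of the path at ωB97M-V/def2-TZVP//B3LYP-D3(BJ)/def2-SVP in the gas phase on path 2, 81.7 kcal/mol, is lower than that on path 1, 92.0 kcal/mol. The blind forecast of 20.0 kcal/mol for the gap by which path 2 would lie below the other, both barriers taken in electronic energy above the minimum at the reactant end of the path at ωB97M-V/def2-TZVP//B3LYP-D3(BJ)/def2-SVP in the gas phase, came out 9.7 kcal/mol too large.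

How does the saddle point of path 2 look? The optimised structure has lengths of 2.22 Å for C7-C8 and 2.09 Å for N4-C7 at the transition state of path 2. For the words on progress and charge, the bond orders are of Wiberg's kind, in the IAO basis and the charges are IAO charges, at B3LYP-D3(BJ)/def2-SVP. As to the sequence of the two events, at the transition state of path 2, C7-C8 is less advanced than N4-C7. The migrating carbon appears as C7 with a charge of 0.54 e at the transition state of path 2, between N4 with a charge of -0.55 e and C8 with a charge of -0.34 e.

And the saddle point of path 1? The closing contact is N4-C8 measuring 1.82 Å at the transition state of path 1, with N4 with a charge of -0.25 e and C8 with a charge of 0.05 e. On where the saddle points lie along their paths, the transition state is central in both paths.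

Where do the two paths end? In the calculation, the reaction energy in electronic energy between the minima at the two ends of the path at ωB97M-V/def2-TZVP//B3LYP-D3(BJ)/def2-SVP in the gas phase on path 2, 26.8 kcal/mol, is lower than that on path 1, 74.2 kcal/mol.

What do the geometries' own energies say? Path 2 has an 82.4 kcal/mol barrier in electronic energy above the minimum at the reactant end of the path at B3LYP-D3(BJ)/def2-SVP in the gas phase on path 2. Path 1 has a 95.8 kcal/mol barrier in electronic energy above the minimum at the reactant end of the path at B3LYP-D3(BJ)/def2-SVP in the gas phase on path 1.

Now the fork itself: the barrier in electronic energy above the minimum at the reactant end of the path at ωB97M-V/def2-TZVP//B3LYP-D3(BJ)/def2-SVP in the gas phase of path 2 lies 10.3 kcal/mol below that of path 1. By these computed barriers, path 2 is favoured over path 1, of the paths computed.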